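Notes to self on this step. The forecaster could see the structures, the bonds that change, the level, the medium and what was asked; it could see no number from the calculation. The reaction as drawn: `c1c(ccc2[n+]([O-])[c:4]([Cl:7])cc(C(OCC)=O)c21)F.[O-:9][c:1]1ccccc1>>c1cccc[c:1]1[O:9][c:4]1cc(c2cc(ccc2[n+]1[O-])F)C(OCC)=O.[Cl-:7]`. What happens here is an attack by an anionic nucleophile on an aromatic carbon that bears a halogen.

Reading the drawing: the substrate has two fused six-membered rings. C4 bears Cl7 and is bonded to the ring nitrogen, which carries a formal positive charge and an oxygen with a formal negative charge. The same ring holds an ethyl ester group, and the other ring holds a fluorine. C4-O9 forms and C4-Cl7 breaks, which gives an aryl ether and chloride.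

The forecaster reasoned that the positive ring nitrogen would pull electron density from C4. It reasoned, mistakenly, that the ester group could take up negative charge from the attacked ring; the ester is meta to C4, so the added charge cannot delocalise into it and its help is mainly inductive. The forecaster argued that the negative oxygen on the ring nitrogen would repel the incoming anion. Phenoxide should be a weak and soft oxygen nucleophile. In the gas phase it would begin well bound to the substrate and should have to give part of that up. Chloride should be a good leaving group. The forecaster expected the new carbon-oxygen bond to be clearly longer than in a finished aryl ether. It expected the carbon-chlorine bond to be stretched since charge should flow into the ring and onto chlorine. The forecaster expected the activation of C4 to partly offset the lost delocalisation in the attacked ring and in the phenoxide. It guessed one value for the barrier and one length for each changing bond.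

Now the calculation: energies are gas-phase free energy (low modes treated after Grimme, 298 K, 1 atm), counted from the two partners' complex. The origin of the geometries and energies is the neural network potential OrbMol v2.

Energies come in two parts. Across the whole step the computation finds a -22.5 kcal/mol reaction energy between the two end minima, where the products remain together as one complex. The step has a barrier that comes to 14.6 kcal/mol. The blind guess of 11.0 kcal/mol for the barrier ended up 3.6 kcal/mol too low. Only one starting conformer and arrangement of the partners was followed.

On to the bonds. GFN2-xTB gave the Wiberg bond orders and the charges. The optimised structure has a bond order of 0.49 for C4-O9 at the saddle, with a bond order of 0.95 for C4-Cl7 and a bond order of 1.17 for C1-O9.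

Lengths next. For the new bond, the computation returns C4-O9 at 1.34 Å at the path's end. Next comes C4-O9 measuring 1.78 Å in the transition structure. The forecast of 1.90 Å for C4-O9 proved 0.12 Å too long. For the bond that breaks, the calculation shows C4-Cl7 at 1.71 Å in the path's first minimum. The optimised structure then shows C4-Cl7 measuring 1.75 Å in the transition state. The guess of 1.95 Å for C4-Cl7 came out 0.20 Å too long. The potential mimics ωB97M-V/def2-TZVPD. The energy of the saddle point was lowered by three tenths of a kcal/mol, to match DFT on steps of this kind.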